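Take the two ketones on the board, `C[C@H:4]1[CH:9]=[C:6](C=O)[CH2:5][C:3]1=[O:2]` and `C[C@@H:4]1[CH:9]=[C:6](CC#N)[CH2:5][C:3]1=[O:2]`. Each is a five-membered ring with one carbon-carbon double bond. You see the carbonyl carbon C3 flanked by C4, which carries a methyl group, and by C5, a methylene. C9 and C6 hold the ring double bond, and C6 carries the group that varies: formyl in one member, cyanomethyl in the other.

What has to happen? C3 leaves with O2 as carbon monoxide, so C4-C3 and C5-C3 break. C4-C9 rises to a double bond, C6-C5 rises to a double bond, C3-O2 rises to a triple bond, and C9-C6 drops to a single bond.

Where does the change sit, then? C6 is bonded directly to C5, and C5 holds one of the two breaking bonds. The formyl carbon stands directly on C6, while in the other member a methylene stands between C6 and the cyano group.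

What would you guess from the structures alone? The forecaster reasoned that the cyano group would act only as a spectator, cut off by its saturated methylene from the ring double bond and the developing diene. The forecaster thought that the formyl group would be conjugated with the alkene in the reactant and would join a larger cross-conjugated system at the transition state. It reasoned that this extra delocalization would be greater at the transition state than in the reactant. The forecaster expected the formyl member to have the lower barrier by a small margin, since the effect would be one of differential conjugation.

Energies are given in electronic energy at ωB97M-V/def2-TZVP//B3LYP-D3(BJ)/def2-SVP in the gas phase, unless something else is named, and a barrier is counted from the reactant at its lowest located minimum. The blind forecast that the formyl member would have the lower barrier holds: the barrier in electronic energy above the reactant at its lowest located minimum at ωB97M-V/def2-TZVP//B3LYP-D3(BJ)/def2-SVP in the gas phase for the cyanomethyl member, 54.9 kcal/mol, is higher than that for the formyl member, 52.9 kcal/mol. On the size of the gap, the blind forecast of 1.5 kcal/mol for the gap by which the formyl member would lie below the other, both barriers taken in electronic energy above the reactant at its lowest located minimum at ωB97M-V/def2-TZVP//B3LYP-D3(BJ)/def2-SVP in the gas phase, came out 0.5 kcal/mol too small, which counts as a hit. Put the two members side by side and the barrier in electronic energy above the reactant at its lowest located minimum at ωB97M-V/def2-TZVP//B3LYP-D3(BJ)/def2-SVP in the gas phase of the cyanomethyl member lies 2.0 kcal/mol above that of the formyl member.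

Now open up the two transition states. The group stands next to C5. The bond to ask about next is C5-C3. C5-C3 at the transition state of the cyanomethyl member, 2.11 Å, is longer than that bond at the transition state of the formyl member, 1.93 Å. What about the other breaking bond, C4-C3? C4-C3 at the transition state of the formyl member, 2.36 Å, is longer than that bond at the transition state of the cyanomethyl member, 2.14 Å.

The bond orders are of Wiberg's kind, in the IAO basis, at B3LYP-D3(BJ)/def2-SVP. How far along is each bond in its own member? At the transition state of the formyl member, C5-C3 is less advanced than C4-C3, and C4-C3 and C5-C3 are about equally far along at the transition state of the cyanomethyl member. How evenly do the two bonds go? The synchronicity at the transition state of the formyl member, 0.79, is smaller than that at the transition state of the cyanomethyl member, 0.98. And how far have they come as a pair? The mean share of their change in bond order that the two breaking bonds have made at the transition state of the formyl member, 59%, and that at the transition state of the cyanomethyl member, 58%, are about the same, and the transition state is central in both members.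

Where does the step end? The reaction energy in electronic energy between the separate, relaxed molecules of the two sides at ωB97M-V/def2-TZVP//B3LYP-D3(BJ)/def2-SVP in the gas phase for the formyl member, 24.5 kcal/mol, is higher than that for the cyanomethyl member, 23.1 kcal/mol.

Which distance at the transition state goes along with the barrier in this pair?

In this pair the lower barrier in electronic energy above the reactant at its lowest located minimum at ωB97M-V/def2-TZVP//B3LYP-D3(BJ)/def2-SVP in the gas phase goes with the shorter C5-C3 distance at the transition state.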